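Question: for the cycloaddition of `Brc1ccoc1` with `CO/C=C/C#N`, how high is the barrier, and how does the figure depend on the kind of energy quoted?

Start from the drawn structures. In `Br[c:2]1[cH:8][cH:6]o[cH:7]1` the ring is five-membered, with C6 and C7 flanking the ring oxygen; C2 carries the bromine and is joined to C7, while C8 lies between C2 and C6. In `CO/[CH:9]=[CH:4]/C#N` the double bond C4-C9 bears the cyano group on C4 and the methoxy group on C9. Two bonds form, C6-C4 and C7-C9. C8-C2 rises to a double bond. C6-C8, C2-C7 and C4-C9 each drop to a single bond. The reacting atoms make a ring of six atoms at the exo transition state, and the product `CO[C@@H]1[C@@H](C#N)[C@@H]2C=C(Br)[C@H]1O2` keeps the oxygen as a bridge.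

The forecaster reasoned that the furan ring would be a reluctant four-carbon partner, since it would have to give up its cyclic delocalisation. It thought that one cyano group should help only moderately, so a fairly high climb was expected. For the reaction energy the forecaster argued that the two new single bonds should pay for the two double bonds given up. It expected the lost delocalisation and the bicyclic frame to take back part of that gain.

As to conventions, what follows is electronic energy at ωB97M-V/def2-TZVP on geometries from B3LYP-D3(BJ)/def2-SVP in the gas phase wherever nothing else is named, with each barrier counted from the separated molecules. The saddle point then shows a barrier in electronic energy above the separated molecules at ωB97M-V/def2-TZVP//B3LYP-D3(BJ)/def2-SVP in the gas phase that comes to 24.6 kcal/mol. On the height of the climb, the blind forecast of 25.5 kcal/mol for the barrier in electronic energy above the separated molecules at ωB97M-V/def2-TZVP//B3LYP-D3(BJ)/def2-SVP in the gas phase was 0.9 kcal/mol too high, which counts as a hit. The products lie at a -9.5 kcal/mol reaction energy in electronic energy between the separate, relaxed molecules of the two sides at ωB97M-V/def2-TZVP//B3LYP-D3(BJ)/def2-SVP in the gas phase. The blind forecast of -13.0 kcal/mol for the reaction energy in electronic energy between the separate, relaxed molecules of the two sides at ωB97M-V/def2-TZVP//B3LYP-D3(BJ)/def2-SVP in the gas phase was 3.5 kcal/mol too low.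

Now change the kind of energy, one step at a time. With vibrations included at their ground level, going from electronic energy to electronic energy with zero-point energy at B3LYP-D3(BJ)/def2-SVP in the gas phase moves the barrier, counted from the separated molecules, by 0.6 kcal/mol, which counts as about the same. Next, going from electronic energy to enthalpy at B3LYP-D3(BJ)/def2-SVP in the gas phase moves the barrier, counted from the separated molecules, by 0.1 kcal/mol, which counts as about the same. The free energy is a different matter: the calculation yields a barrier in free energy (harmonic, 1 atm) above the separated molecules at ωB97M-V/def2-TZVP//B3LYP-D3(BJ)/def2-SVP in the gas phase that comes to 38.5 kcal/mol. The treatment of low modes after Grimme places each vibration's entropy between that of a harmonic oscillator and that of a free rotor, closer to the rotor the softer the vibration, while zero-point energy and enthalpy stay harmonic. Treated so, the same saddle point has a barrier in free energy (low modes after Grimme, 1 atm) above the separated molecules at ωB97M-V/def2-TZVP//B3LYP-D3(BJ)/def2-SVP in the gas phase that comes to 39.0 kcal/mol. Changing the standard state leaves a barrier in free energy (harmonic, 1 M) above the separated molecules at ωB97M-V/def2-TZVP//B3LYP-D3(BJ)/def2-SVP in the gas phase that comes to 36.6 kcal/mol, and with both changes one finds a barrier in free energy (low modes after Grimme, 1 M) above the separated molecules at ωB97M-V/def2-TZVP//B3LYP-D3(BJ)/def2-SVP in the gas phase that comes to 37.1 kcal/mol.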